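Which bonds have to be made and broken when `O=C(C(F)(F)F)[C:7]#[N+:5][S-:3].[CH2:1]=[O:4]>>O=C(C(F)(F)F)[C:7]1=[N:5][S:3][CH2:1][O:4]1` runs as drawn, and what sits at the reacting atoms?

As drawn, from left to right, this step is a 1,3-dipolar cycloaddition of a nitrile sulfide to a carbonyl group.

The bonds to be made are C7-O4 and S3-C1. The drawing breaks no bond outright: O4-C1, the double bond of formaldehyde, drops to a single bond, and C7-N5, a triple bond in the nitrile sulfide, stands as a double bond in the product. The nitrile sulfide is a chain of C7, N5 and S3, with a formal positive charge on N5 and a formal negative charge on S3; the drawn product carries neither charge. C7, the carbon end of this chain, bears a ketone carbonyl group whose other substituent is a trifluoromethyl group. S3, the sulfur end, bears no substituent. Formaldehyde brings C1, a methylene end with two hydrogens, and O4, a bare carbonyl oxygen. The product ring holds five atoms, C7, N5, S3, C1 and O4, with oxygen and sulfur both bound to the methylene carbon C1.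

Nothing was optimised in a solvent model: the gas-phase geometries are kept, and the energy in such a model is computed on them as they are; barriers are told in electronic energy, at B3LYP-D3(BJ)/def2-SVP; barriers are heights above the separated molecules. This step has a barrier of 2.0 kcal/mol in the gas phase and one of 3.1 kcal/mol in a conductor-like polarizable continuum model of toluene; the shift with the change of medium is +1.1 kcal/mol. Across the 52 steps counted in this class, the same change of medium shifts the barrier by +1.9 kcal/mol in the median, and by +1.2 kcal/mol to +2.7 kcal/mol in eight of ten; this step belongs to those counted and lies below that span. As for a further step of this class, its barrier in the gas phase plus 1.9 kcal/mol stands for the one in the conductor-like model of toluene, the margin being 0.8 kcal/mol (so far does the span reach from its median); the margin is as wide as the shift scatters in the class and says nothing of a model's accuracy. On the present step 2.0 kcal/mol plus 1.9 kcal/mol comes out at 3.9 kcal/mol, beside 3.1 kcal/mol computed in the conductor-like model of toluene, and that leaves 0.8 kcal/mol, inside the margin; with nothing added the gap would be 1.1 kcal/mol; the margin goes by the span's longer side, so a step past the end that lies nearer the median may still be inside it.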